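Student: How close can somebody come to the transition state of `[H]/N=[C:9](/N)[O:3]C[CH:8]=[O:4]>>[H]/N=[C:9](/N)[O:4][CH:8]1C[O:3]1` with nothing but the drawn structures to go on?

The forecaster could see the two structures, the list of bonds that change, and what was being asked. It saw no number from any calculation. Let me begin with what anyone can read off the drawing. In the reactant `[H]/N=[C:9](/N)[O:3]C[CH:8]=[O:4]`, O3 joins C9 to a methylene group, and that methylene group carries the aldehyde carbon C8 with its doubly bonded O4. In the product `[H]/N=[C:9](/N)[O:4][CH:8]1C[O:3]1`, O3 sits in a three-membered ring with C8 and the methylene carbon, and O4 is the atom that links C8 to C9. Between the two pictures C8-O3 forms, C9-O4 forms and C9-O3 breaks. C8-O4 drops to a single bond. The four reacting atoms C9, O3, C8 and O4 make up a four-membered ring at the saddle point.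

Now the reasoning from the structures alone. The forecaster reasoned that a four-centre shift with no charge separation and no acid to help would be costly, because the ring would force poor orbital overlap. It thought the aldehyde oxygen would be a weak nucleophile. The forecaster argued that the two nitrogens on C9 should make that carbon electrophilic, and that the amino group could steady the positive charge expected there as O3 leaves. That, in the forecaster's view, should take something off the barrier. The forecaster also reasoned that the product would pay for its three-membered ring and for trading a carbonyl group for two single bonds, so that it should lie above the reactant. From that it inferred a late transition state, in which the forming C8-O3 bond should already be fairly short and the breaking C9-O3 bond should be long.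

Here is what those expectations are set against.

The saddle point and the energies are the RGD1 data set's: electronic energies at B3LYP-D3/TZVP in the gas phase, each side as the set optimised it. The set assigned the saddle point to this reaction with a trained classifier and reports no path followed from it at a DFT level. Bond orders (Wiberg, IAO basis) and IAO charges are ours, at B3LYP-D3(BJ)/def2-SVP on the set's geometries.

Take the geometry of the four-membered ring to begin with. The calculation gives C8-O3 at 1.86 Å and C9-O4 at 2.01 Å and C9-O3 at 2.31 Å at the transition state. The bond orders put the same three contacts on a common scale. On the bond that closes the small ring: C8-O3 stands at 47% of its change in bond order. On the two bonds at C9: C9-O4 stands at 28% of its change in bond order, and C9-O3 stands at 84% of its change in bond order. The carbonyl bond can be judged from its own bond order, for which the calculation gives a C8-O4 bond order of 1.45. For the whole set of bonds, on average the three forming and breaking bonds stand at 53% of their change in bond order.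

Next, how high does the saddle point stand? The calculation gives a barrier above the reactant that comes to 68.0 kcal/mol. For the balance between the two sides it gives a 22.0 kcal/mol reaction energy. For the way back it gives a reverse barrier above the product that comes to 46.0 kcal/mol.

That leaves the four items of the forecast, one by one. On the forming bond: the blind forecast of 1.85 Å for C8-O3 at the transition state is 0.01 Å shorter than the calculated value and counts as a hit. On the breaking bond: the forecast of 1.95 Å for C9-O3 is 0.36 Å shorter than the calculated value. On the position of the saddle point: the blind forecast that the transition state would be late does not hold: the saddle point is central. On the height: the blind forecast of 47.0 kcal/mol for the barrier lies 21.0 kcal/mol under the calculated value.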